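The bonds I have to make and break stand in `CC(=O)[C:8](C)=[N+:9]=[N-:6].N#CC[N:2]=[CH2:7]>>CC(=O)[C@@:8]1(C)[N:9]=[N:6][N:2](CC#N)[CH2:7]1`. Two bonds form: C8-C7 and N6-N2. Nothing breaks outright as drawn. C8-N9 drops to a single bond, and C7-N2 drops to a single bond. C8 carries a methyl group and an acetyl group. N2 carries the cyanomethyl group, and C7 is a methylene end. In the product, C8, N9, N6, N2 and C7 make a ring of five atoms. At the saddle point the reacting atoms form a ring of five atoms, and the acetyl carbonyl group there is s-trans to the reacting C8-N9 double bond.

As drawn, from left to right, this step is a 1,3-dipolar cycloaddition of a diazo compound to an imine.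

That settles what happens. It leaves open how high the pass stands. Which number do I call the barrier? Which kind of energy do I quote, and which level? How far does the value move from one choice to the next?

I fix my reference now. Unless something else is named, an energy here is an electronic energy at ωB97M-V/def2-TZVP on geometries from B3LYP-D3(BJ)/def2-SVP in the gas phase, and a barrier is counted from the separated molecules. My starting point is a barrier in electronic energy above the separated molecules at ωB97M-V/def2-TZVP//B3LYP-D3(BJ)/def2-SVP in the gas phase that comes to 16.0 kcal/mol.

Now I walk through the kinds of energy, one at a time. The zero-point term brings a barrier in electronic energy with zero-point energy above the separated molecules at ωB97M-V/def2-TZVP//B3LYP-D3(BJ)/def2-SVP in the gas phase that comes to 17.7 kcal/mol. Enthalpy is the next kind, with a barrier in enthalpy above the separated molecules at ωB97M-V/def2-TZVP//B3LYP-D3(BJ)/def2-SVP in the gas phase that comes to 16.7 kcal/mol. Free energy comes next, and the calculation gives a barrier in free energy (harmonic, 1 atm) above the separated molecules at ωB97M-V/def2-TZVP//B3LYP-D3(BJ)/def2-SVP in the gas phase that comes to 31.5 kcal/mol. I change the treatment of the low modes and arrive at a barrier in free energy (low modes after Grimme, 1 atm) above the separated molecules at ωB97M-V/def2-TZVP//B3LYP-D3(BJ)/def2-SVP in the gas phase that comes to 31.8 kcal/mol.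

The standard state is still open. For a dissolved species, the standard state is the reference concentration to which its free energy is referred, in place of the reference pressure of a gas. On that footing I have a barrier in free energy (harmonic, 1 M) above the separated molecules at ωB97M-V/def2-TZVP//B3LYP-D3(BJ)/def2-SVP in the gas phase that comes to 29.6 kcal/mol. With the low modes treated as before, I reach a barrier in free energy (low modes after Grimme, 1 M) above the separated molecules at ωB97M-V/def2-TZVP//B3LYP-D3(BJ)/def2-SVP in the gas phase that comes to 29.9 kcal/mol.

Next I leave the geometries alone and swap only the method behind the energy. The barrier in electronic energy above the separated molecules in the gas phase, always with the saddle point and the minima on both sides as optimised at B3LYP-D3(BJ)/def2-SVP, comes to 13.6 kcal/mol at B3LYP-D3(BJ)/def2-SVP, 12.4 kcal/mol at B3LYP-D3(BJ)/6-31G(d), 15.5 kcal/mol at M06-2X/6-311+G(d,p), 12.3 kcal/mol at PBE0-D3(BJ)/def2-SVP and 16.0 kcal/mol at ωB97M-V/def2-TZVP. I want each one measured against the level of the geometry. Taking them one by one, going from B3LYP-D3(BJ)/def2-SVP to B3LYP-D3(BJ)/6-31G(d)//B3LYP-D3(BJ)/def2-SVP, in electronic energy in the gas phase, lowers the barrier, counted from the separated molecules, by 1.2 kcal/mol. Then, going from B3LYP-D3(BJ)/def2-SVP to M06-2X/6-311+G(d,p)//B3LYP-D3(BJ)/def2-SVP, in electronic energy in the gas phase, raises the barrier, counted from the separated molecules, by 1.9 kcal/mol. Finally, going from B3LYP-D3(BJ)/def2-SVP to PBE0-D3(BJ)/def2-SVP//B3LYP-D3(BJ)/def2-SVP, in electronic energy in the gas phase, lowers the barrier, counted from the separated molecules, by 1.3 kcal/mol.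

One thing remains to vary, the medium. Four continuum settings are available, two for each of two solvents. For the first of them, going from the gas phase to a conductor-like polarizable continuum model of acetonitrile at B3LYP-D3(BJ)/def2-SVP, in electronic energy, raises the barrier, counted from the separated molecules, by 2.6 kcal/mol. For the second, going from the gas phase to the SMD (solvation model based on density) continuum model of acetonitrile at B3LYP-D3(BJ)/def2-SVP, in electronic energy, moves the barrier, counted from the separated molecules, by 1.0 kcal/mol, which counts as about the same. For the third, going from the gas phase to a conductor-like polarizable continuum model of toluene at B3LYP-D3(BJ)/def2-SVP, in electronic energy, raises the barrier, counted from the separated molecules, by 1.3 kcal/mol. For the fourth, going from the gas phase to the SMD (solvation model based on density) continuum model of toluene at B3LYP-D3(BJ)/def2-SVP, in electronic energy, moves the barrier, counted from the separated molecules, by 0.4 kcal/mol, which counts as about the same.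

That leaves the far end of the path. Where does the step lead? The step has a reaction energy of -17.1 kcal/mol in electronic energy between the minima at the two ends of the path at ωB97M-V/def2-TZVP//B3LYP-D3(BJ)/def2-SVP in the gas phase. The path shows a reaction energy of -10.7 kcal/mol in electronic energy between the minima at the two ends of the path at B3LYP-D3(BJ)/def2-SVP in the gas phase.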